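`C/[CH:9]=[CH:3]/[CH2:8][B-:6](F)(F)[N+:7](C1CC1)=[CH2:5]`

Start with what sits on the reacting atoms. B6 carries two fluorines, the nitrogen N7 and the methylene carbon C8, and as drawn it bears the formal minus charge. N7 bears the formal plus charge, carries a cyclopropyl group and is double-bonded to C5, a methylene end with only hydrogens on it. From C8 the chain runs to C3 and on over a double bond to C9, and C9 carries a methyl group and one hydrogen. Counting round from B6, the atoms run C8, C3, C9 on one side and N7, C5 on the other, so a bond between C9 and C5 closes a ring of six.

Written out, the reaction is `C/[CH:9]=[CH:3]/[CH2:8][B-:6](F)(F)[N+:7](C1CC1)=[CH2:5]>>C[C@H:9]([CH2:5][N:7](C1CC1)[B:6](F)F)[CH:3]=[CH2:8]`.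

The step drawn here, read from left to right, is a transfer of the allyl group from boron to the imine carbon within the adduct of an allylborane with an imine, over a ring of six, giving an aminoborane.

Comparing the two sides of the arrow, C9-C5 forms and C8-B6 breaks. C3-C8 rises to a double bond, C9-C3 drops to a single bond, and N7-C5 drops to a single bond as well. C8 is then the methylene end of a vinyl group on C9, and C9 holds four different groups: methyl, hydrogen, that vinyl group and C5. Boron is left with three neighbours, the two fluorines and N7, and neither formal charge remains. The fluorines, the cyclopropyl group and the methyl group keep their places on both sides of the arrow.

Now for the numbers. The setting, unless another is named: electronic energy, B3LYP-D3(BJ)/def2-SVP, the gas phase, with a barrier measured from the minimum at the reactant end of the path. The bond orders are of Wiberg's kind, in the IAO basis. At the transition state the reacting atoms form a ring of six, in a chair.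

Where does the transition state lie? The transition state comes at 49% of the stretch of the path in which the bonds change. The atoms to look at there are C9 and C5 on the one hand, C8 and B6 on the other. 49% of the way along the stretch of the path in which the bonds change, the electronic energy at B3LYP-D3(BJ)/def2-SVP in the gas phase lies 6.6 kcal/mol above the minimum at the reactant end of the path; C9-C5 measures 2.07 Å (bond order 0.45), C8-B6 measures 1.82 Å (0.58).

How high is the climb from the adduct? The calculation gives a barrier of 6.6 kcal/mol above the minimum at the reactant end of the path, in electronic energy at B3LYP-D3(BJ)/def2-SVP in the gas phase. Beside it stands a barrier of 9.5 kcal/mol above the minimum at the reactant end of the path, in electronic energy at ωB97M-V/def2-TZVP//B3LYP-D3(BJ)/def2-SVP in the gas phase.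

Is this transition state early or late? Early or late is judged here by the bond orders: on average the two forming and breaking bonds have come 39% of their way at the transition state (early under 40%, late over 60%), which makes it early; the place on the way, in per cent of the stretch, is a second measure. The path has a single stage.

Then come the same two bonds, C9-C5 and C8-B6, at one more point on the path. 96% of the way along the stretch of the path in which the bonds change, the electronic energy at B3LYP-D3(BJ)/def2-SVP in the gas phase lies 14.5 kcal/mol below the minimum at the reactant end of the path; C9-C5 measures 1.57 Å (bond order 0.94), C8-B6 measures 2.47 Å (0.09). At 96% of that stretch the path is not yet at its end: the energy there lies 8.7 kcal/mol above the minimum at the product end of the path. The step has a reaction energy of -23.2 kcal/mol between the minima at the two ends of the path, in electronic energy at B3LYP-D3(BJ)/def2-SVP in the gas phase.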